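What has to be known first? The forecaster reasoned that the drawing alone would tell which atoms must meet. The drawing: `N#Cc1cccc([N:3]=[N+:4]=[N-:7])c1.CC(=O)[C:8]#[CH:5]>>CC(=O)[c:8]1[n:7][n:4][n:3](-c2cccc(C#N)c2)[cH:5]1`.

As drawn, from left to right, this step is a 1,3-dipolar cycloaddition of an azide to an alkyne.

Partner A is `N#Cc1cccc([N:3]=[N+:4]=[N-:7])c1`, which bears N3, N4 and N7, and partner B is `[CH:5]#[C:8]C(C)=O`, which bears C5 and C8.

Partner A ends in a chain of three nitrogens, and N3 is joined to a benzene ring that carries a cyano group meta to it. Partner B has a triple bond between C5 and C8. C5 carries a hydrogen and C8 carries an acetyl group. Two bonds form, N3-C5 and N7-C8, and they close a ring of five atoms.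

What can be said from that alone? The forecaster reasoned that the acetyl group on C8 would make the alkyne electron-poor and C5 its more electrophilic end. It reasoned that the aryl group on N3 would make the azide somewhat electron-poor too. That should weaken the donation from azide to alkyne and keep the barrier from being very low. The forecaster judged that the acetyl group should still outweigh this effect. It argued that N3 would reach the electrophilic C5 and that this bond should be the more advanced one. N7-C8 was thought to lag behind at the carbon that carries the acetyl group. The cyano group was thought to nudge the barrier up slightly. The forecaster pictured both forming bonds stretched far beyond their product values and the fragments already bent toward each other. The forecaster concluded that the transition state should be central.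

Each of those claims now needs a number. How close do the reacting atoms come at the saddle point? The optimised structure has N3-C5 at 2.13 Å at the transition state.

The forecast of 2.18 Å for N3-C5 proved 0.05 Å too long, which counts as a hit.

And at the other end of the forming ring? The computed saddle point has N7-C8 at 2.23 Å.

The forecast of 2.32 Å for N7-C8 proved 0.09 Å too long, which counts as a hit.

N3-C5 at the transition state, 2.13 Å, is shorter than N7-C8, 2.23 Å. For scale, the calculation ends with N3-C5 at 1.36 Å at the product end of the path and N7-C8 at 1.37 Å.

How high is the climb to that geometry? A height needs a stated reference. Here the level is ωB97M-V/def2-TZVP//B3LYP-D3(BJ)/def2-SVP in the gas phase, energies are told in electronic energy and a barrier is measured from the separated molecules, save where something else is named.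

What must be paid to bring the partners into the shape of the saddle point, and what comes back from their contact? The 17.6 kcal/mol of electronic energy to distort partner A, the 6.8 kcal/mol of electronic energy to distort partner B and the electronic interaction energy of -12.4 kcal/mol between them add up to the barrier of 12.0 kcal/mol in electronic energy above the separated molecules at B3LYP-D3(BJ)/def2-SVP in the gas phase.

Which pair of frontier orbitals stands nearer in energy? The calculation sets a gap of 5.2 eV from the HOMO of partner A to the LUMO of partner B at B3LYP-D3(BJ)/def2-SVP beside a gap of 5.4 eV from the HOMO of partner B to the LUMO of partner A at B3LYP-D3(BJ)/def2-SVP.

Can a continuum around the molecules move the barrier? Going from the gas phase to a conductor-like polarizable continuum model of acetonitrile at B3LYP-D3(BJ)/def2-SVP, in electronic energy, moves the barrier, counted from the separated molecules, by 0.9 kcal/mol: the two values count as about the same. With the other model of that medium, going from the gas phase to the SMD (solvation model based on density) continuum model of acetonitrile at B3LYP-D3(BJ)/def2-SVP, in electronic energy, moves the barrier, counted from the separated molecules, by 0.2 kcal/mol: the two values count as about the same.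

How much does the height depend on the method, with the geometries left alone? With the saddle point and the minima on both sides kept as optimised at B3LYP-D3(BJ)/def2-SVP, the barrier in electronic energy above the separated molecules in the gas phase comes to 12.0 kcal/mol at B3LYP-D3(BJ)/def2-SVP, 16.3 kcal/mol at B3LYP/6-31G(d), 11.7 kcal/mol at PBE0-D3(BJ)/def2-SVP, 14.2 kcal/mol at PBE0-D3(BJ)/def2-TZVP and 17.4 kcal/mol at ωB97M-V/def2-TZVP.

The blind forecast of 18.5 kcal/mol for the barrier in electronic energy above the separated molecules at ωB97M-V/def2-TZVP//B3LYP-D3(BJ)/def2-SVP in the gas phase proved 1.1 kcal/mol too high, which counts as a hit.

And what lies at the far end of the step? Between the two sides the calculation has a reaction energy of -76.9 kcal/mol between the separate, relaxed molecules of the two sides, in electronic energy at ωB97M-V/def2-TZVP//B3LYP-D3(BJ)/def2-SVP in the gas phase.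

There remains the look of the saddle point, and that question needs a measure of how far each bond has come. For this text, by bond order is meant the Wiberg bond order in the IAO basis, by charge the IAO charge, at B3LYP-D3(BJ)/def2-SVP.

The bond order of N3-C5 at the transition state, 0.30, and that of N7-C8, 0.27, are about the same. Inside the partners the same structure has an N3-N4 bond order of 1.41 at the transition state, an N4-N7 bond order of 2.15 and a C5-C8 bond order of 2.50.

Has charge passed from one partner to the other at this point? The calculation has a net charge of 0.01 e on partner A at the transition state and a net charge of -0.01 e on partner B at the transition state.

How far have the forming bonds travelled? N3-C5 has covered 24% of the way to its product bond order at the transition state, and N7-C8 has covered 21% of the way to its product bond order.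

The two forming bonds have made 22% of their change in bond order on average.

N3-C5 and N7-C8 are about equally far along at the transition state.

Does anything interrupt the way between the ends? The path has a single stage, and along the path N3-C5 and N7-C8 change together.

On the look of the saddle point, the blind forecast that the transition state would be central does not hold: the transition state is early.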